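Let us start with what is drawn. The azide `N#CC[N:9]=[N+:8]=[N-:7]` carries a cyanomethyl group on N9, and N7 is its free end. The alkene `C/[CH:2]=[CH:1]/[N+](=O)[O-]` has the nitro group on C1 and a methyl group on C2. In the product `C[C@H:2]1[N:7]=[N:8][N:9](CC#N)[C@@H:1]1[N+](=O)[O-]` the bonds N9-C1 and N7-C2 are new bonds, and C1-C2 and N8-N9 each drop to a single bond. The reacting atoms form a ring of five atoms at the saddle point.

What would one say about the energies from the structures alone? The forecaster reasoned that the nitro group helps the alkene to take up electron density from the azide. It thought that the cyanomethyl group makes the azide a weaker nucleophile, and that the methyl group on C2 works against the reaction as well. The forecaster concluded that these effects partly cancel. For the reaction energy it expected a clear release, with two pi bonds traded for two sigma bonds. It reasoned that the nitrogen-nitrogen double bond kept in the ring would limit this release.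

Now we need a convention: the level is ωB97M-V/def2-TZVP//B3LYP-D3(BJ)/def2-SVP in the gas phase and the energies are given in electronic energy, unless something else is named; a barrier is counted from the separated molecules. For this saddle point we write on the board a barrier in electronic energy above the separated molecules at ωB97M-V/def2-TZVP//B3LYP-D3(BJ)/def2-SVP in the gas phase that comes to 18.7 kcal/mol. On the height of the climb: the blind forecast of 18.0 kcal/mol for the barrier in electronic energy above the separated molecules at ωB97M-V/def2-TZVP//B3LYP-D3(BJ)/def2-SVP in the gas phase came out 0.7 kcal/mol too low, which counts as a hit. The blind forecast of -26.0 kcal/mol for the reaction energy in electronic energy between the separate, relaxed molecules of the two sides at ωB97M-V/def2-TZVP//B3LYP-D3(BJ)/def2-SVP in the gas phase came out 7.3 kcal/mol too high.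

We go on through the kinds of energy. With the vibrations in their ground state, going from electronic energy to electronic energy with zero-point energy at B3LYP-D3(BJ)/def2-SVP in the gas phase raises the barrier, counted from the separated molecules, by 1.3 kcal/mol. One kind further, going from electronic energy to enthalpy at B3LYP-D3(BJ)/def2-SVP in the gas phase moves the barrier, counted from the separated molecules, by 0.6 kcal/mol, which counts as about the same. Then comes the free energy: going from electronic energy to free energy (harmonic, 1 atm) at B3LYP-D3(BJ)/def2-SVP in the gas phase raises the barrier, counted from the separated molecules, by 14.1 kcal/mol.

The treatment of low modes after Grimme places each vibration's entropy between that of a harmonic oscillator and that of a free rotor, closer to the rotor the softer the vibration is, while zero-point energy and enthalpy stay harmonic. With this treatment and the other standard state we arrive at a barrier in free energy (low modes after Grimme, 1 M) above the separated molecules at ωB97M-V/def2-TZVP//B3LYP-D3(BJ)/def2-SVP in the gas phase that comes to 31.7 kcal/mol.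

Next we change the level on the same geometries: keeping the structures of the saddle point and of the minima on both sides as B3LYP-D3(BJ)/def2-SVP gave them, the barrier in electronic energy above the separated molecules in the gas phase is 12.4 kcal/mol at B3LYP-D3(BJ)/def2-SVP, 14.8 kcal/mol at M06-2X/6-31G(d), 20.7 kcal/mol at M06-2X/def2-TZVP, 16.0 kcal/mol at PBE0-D3(BJ)/def2-TZVP and 18.7 kcal/mol at ωB97M-V/def2-TZVP.

The solvents come at the end. For acetonitrile, going from the gas phase to the SMD (solvation model based on density) continuum model of acetonitrile at B3LYP-D3(BJ)/def2-SVP, in electronic energy, raises the barrier, counted from the separated molecules, by 2.0 kcal/mol. For toluene, going from the gas phase to the SMD (solvation model based on density) continuum model of toluene at B3LYP-D3(BJ)/def2-SVP, in electronic energy, moves the barrier, counted from the separated molecules, by 0.8 kcal/mol, which counts as about the same.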